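`CCC(=O)[C:2]1([C:6](=O)[N:1]=[N+:7]=[N-:5])CCCC1>>CCC(=O)[C:2]1([N:1]=[C:6]=O)CCCC1.[N:7]#[N:5]`

`O=[C:6]([N:1]=[N+:7]=[N-:5])[C:2]1(C2CC2)CCCC1>>[N:5]#[N:7].O=[C:6]=[N:1][C:2]1(C2CC2)CCCC1`

Taken from left to right as drawn, each of the two reactions is a Curtius rearrangement.

The propanoyl member and the cyclopropyl member share a cyclopentane ring, and C2, one of its five carbons, is the reacting ring atom in each. On the left-hand side of each reaction stands a single molecule: an acyl azide in which C2 bears the carbonyl carbon C6, C6 is bonded to N1, and the azide chain runs from N1 through N7 to the terminal N5. On the right-hand side stand two molecules: an isocyanate, with N1 on C2, and molecular nitrogen, made up of N7 and N5. The same changes apply to both reactions. C2-N1 is the new bond of the right-hand side, while C2-C6 and N1-N7 are gone. C6-N1 is drawn single on the left-hand side and double on the right-hand side, and N7-N5 is drawn double on the left-hand side and triple on the right-hand side. One group is changed: the propanoyl member carries a propanoyl group on C2, bonded through its carbonyl carbon, and the cyclopropyl member carries a cyclopropyl ring there, bonded through one ring carbon. On both sides of each reaction this group stands directly on C2, an atom whose bonds change.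

Right-hand side less left-hand side, taken between the separate, relaxed molecules of the two sides: that is either member's reaction energy; reaction energies are ranked with their signs, the more negative being the lower, and not ranked at 1.0 kcal/mol or less apart; the same structures, those optimised at B3LYP-D3(BJ)/def2-SVP, are used at both levels; the reaction energies compared are electronic ones, for the gas phase. Taken at B3LYP-D3(BJ)/def2-SVP, the reaction energy is -45.4 kcal/mol in the propanoyl member's case and -47.5 kcal/mol in the cyclopropyl member's; the cyclopropyl member's reaction energy is the lower of the two, by 2.1 kcal/mol. The propanoyl member's reaction energy at B3LYP-D3(BJ)/def2-TZVP amounts to -50.6 kcal/mol, the cyclopropyl member's to -52.4 kcal/mol: a difference of 1.8 kcal/mol, and the cyclopropyl member lies lower. Run the cyclopropyl member's reaction forwards and the propanoyl member's backwards, on paper: the energy of that exchange is the cyclopropyl member's reaction energy less the propanoyl member's. As the level changes, the propanoyl member's reaction energy shifts by -5.2 kcal/mol, the cyclopropyl member's by -4.9 kcal/mol: the difference goes from -2.1 kcal/mol to -1.8 kcal/mol, a change of 0.3 kcal/mol. In this class, where 297 pairs of 203 reactions are counted, one reaction energy shifts by 4.9 kcal/mol and a pair's difference by 0.2 kcal/mol (median sizes); in eight pairs out of ten the difference changes by 0.5 kcal/mol at most; a lower member can be named at B3LYP-D3(BJ)/def2-SVP in 148 pairs: at B3LYP-D3(BJ)/def2-TZVP the same member is lower in 136, the other in none, and the call is too close in 12; the pairs counted for the class include this pair. If a further pair from the class is to be judged, carry the difference at B3LYP-D3(BJ)/def2-SVP over unchanged; eight times out of ten the difference at B3LYP-D3(BJ)/def2-TZVP lies within 0.5 kcal/mol of that; the lower member stays the lower in 136 of 148 pairs that can be ranked; a difference changes by 0.2 kcal/mol in the median, a reaction energy on its own shifts by 4.9 kcal/mol: at least twice as much; the counts compare one setting with the other and give no verdict on either level. This pair's own difference changes by 0.3 kcal/mol between the two settings, within the rule's 0.5 kcal/mol; at B3LYP-D3(BJ)/def2-SVP as at B3LYP-D3(BJ)/def2-TZVP, the lower reaction energy belongs to the cyclopropyl member.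

How often such an estimate holds was counted on some computed cases of the class; for further cases it may hold less often.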